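`[F:5][C:2][F:1].CC(C)(c1ccc(Br)cc1)[C:6]#[CH:8]`

Two bonds have to be made, C2-C8 and C2-C6, and the drawing has none to break: `[F:5][C:2][F:1].CC(C)(c1ccc(Br)cc1)[C:6]#[CH:8]>>CC(C)(c1ccc(Br)cc1)[C:6]1=[CH:8][C@:2]1([F:5])[F:1]`. As drawn, from left to right, this step is an addition of a singlet carbene to an alkyne (a cyclopropene forms).

What can be read off the structures? On the left, C2 carries F5 and F1 and has no third partner. In the alkyne, C8 is the end carbon with its hydrogen, and C6 is joined to a quaternary carbon that holds two methyl groups and a para-bromophenyl ring. Both new bonds go to C2, so C2 is bonded to both alkyne carbons in the product. C8-C6 is drawn triple on the left and double on the right. The product is drawn with a three-membered ring, and the double bond of that ring carries the quaternary carbon at one end and a hydrogen at the other.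

Where do the energies of this step come from? The saddle point and the minima on both sides were optimised at B3LYP-D3(BJ)/def2-SVP, and each other level here is a single point on those geometries. How high is the barrier at each level, and which way does each shift go? What follows is electronic energy at B3LYP-D3(BJ)/def2-SVP in the gas phase wherever nothing else is named, with each barrier counted from the separated molecules.

Four single points stand on these geometries, and the shifts come in turn. To begin with, going from B3LYP-D3(BJ)/def2-SVP to B3LYP/6-31G(d)//B3LYP-D3(BJ)/def2-SVP, in electronic energy in the gas phase, raises the barrier, counted from the separated molecules, by 3.8 kcal/mol. Next, going from B3LYP-D3(BJ)/def2-SVP to B3LYP-D3(BJ)/def2-TZVP//B3LYP-D3(BJ)/def2-SVP, in electronic energy in the gas phase, raises the barrier, counted from the separated molecules, by 3.3 kcal/mol. Then, going from B3LYP-D3(BJ)/def2-SVP to M06-2X/def2-TZVP//B3LYP-D3(BJ)/def2-SVP, in electronic energy in the gas phase, raises the barrier, counted from the separated molecules, by 5.3 kcal/mol. Last of the four, going from B3LYP-D3(BJ)/def2-SVP to ωB97M-V/def2-TZVP//B3LYP-D3(BJ)/def2-SVP, in electronic energy in the gas phase, raises the barrier, counted from the separated molecules, by 7.0 kcal/mol.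

What, then, is the barrier itself at each level? The barrier in electronic energy above the separated molecules in the gas phase, always with the saddle point and the minima on both sides as optimised at B3LYP-D3(BJ)/def2-SVP, comes to 4.2 kcal/mol at B3LYP-D3(BJ)/def2-SVP, 8.0 kcal/mol at B3LYP/6-31G(d), 7.5 kcal/mol at B3LYP-D3(BJ)/def2-TZVP, 9.5 kcal/mol at M06-2X/def2-TZVP and 11.2 kcal/mol at ωB97M-V/def2-TZVP.

What of the energy of the whole step, from the separated molecules to the ring? The geometry's own level has a -58.4 kcal/mol reaction energy in electronic energy between the separate, relaxed molecules of the two sides at B3LYP-D3(BJ)/def2-SVP in the gas phase. The next two single points give a -52.5 kcal/mol reaction energy in electronic energy between the separate, relaxed molecules of the two sides at B3LYP/6-31G(d)//B3LYP-D3(BJ)/def2-SVP in the gas phase and a -49.8 kcal/mol reaction energy in electronic energy between the separate, relaxed molecules of the two sides at B3LYP-D3(BJ)/def2-TZVP//B3LYP-D3(BJ)/def2-SVP in the gas phase. The remaining two give a -54.2 kcal/mol reaction energy in electronic energy between the separate, relaxed molecules of the two sides at M06-2X/def2-TZVP//B3LYP-D3(BJ)/def2-SVP in the gas phase and a -50.8 kcal/mol reaction energy in electronic energy between the separate, relaxed molecules of the two sides at ωB97M-V/def2-TZVP//B3LYP-D3(BJ)/def2-SVP in the gas phase.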